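Student: Take this step, `O=[c:6]1[o:9][n:2][c:1]([CH2:3]c2ccc(-c3ccc(Br)cc3)cc2)[o:5]1>>O=[C:6]=[O:9].Brc1ccc(-c2ccc([CH2:3][N:2]=[C:1]=[O:5])cc2)cc1`: which bonds does it make and break, and what does each side hold?

Tutor: C3-N2 is the one bond that has to form, and three have to break: C3-C1, N2-O9 and C6-O5. As drawn, from left to right, this step is a loss of carbon dioxide from a dioxazolone to an isocyanate (the Lossen type). Let us go through the molecules one at a time. The single molecule on the left is a five-membered ring of two carbons, two oxygens and one nitrogen, with one further oxygen on a ring carbon as a carbonyl group. In labels, the ring runs C6, O9, N2, C1, O5 and back to C6, and the carbonyl oxygen stands on C6. Outside the ring, C1 carries C3, a methylene carbon. That carbon bears a benzene ring, which has a second benzene ring at its para position, and the second ring has a bromine para to the link. The right side holds two molecules. One is carbon dioxide, made of C6, its carbonyl oxygen and O9, and in it O9-C6 rises to a double bond. The other is the isocyanate, an open chain in which the methylene carbon C3 stands on N2 through the new bond. At the end of that chain, C1-O5 rises to a double bond. A single level serves throughout, B3LYP-D3(BJ)/def2-SVP in the gas phase, for geometries and harmonic frequencies too; the class is one in which one molecule becomes two; each reaction energy is the difference between the separate, relaxed molecules of the two sides: what the product side has, less what the reactant side has; 298.15 K, every species an ideal gas at 1 atm. The correction of this step is -14.2 kcal/mol: its reaction energy is -38.5 kcal/mol in electronic energy and -52.7 kcal/mol in free energy. The entropy term alone comes to -13.0 kcal/mol: two molecules move and turn freely where one did, and what was vibration is now free motion; the remaining -1.2 kcal/mol of the correction comes from zero-point energy and thermal enthalpy. Leaving the class aside and counting all 8,144 computed steps in which one molecule becomes two, none larger than 24 non-hydrogen atoms, the corrections centre on a median of -15.1 kcal/mol, with four in five between -17.1 kcal/mol and -13.3 kcal/mol; a step of an unknown class can go by this: take 15.1 kcal/mol off its electronic reaction energy, give or take 2.0 kcal/mol. The margin is too narrow for some kinds of splitting, though, which take off about 18 kcal/mol. Within the class, over 256 counted steps, the correction has its median at -14.1 kcal/mol; -14.6 kcal/mol to -13.7 kcal/mol holds four of five; this step's own correction lies inside that range. For a further step of the class: take 14.1 kcal/mol off its electronic reaction energy to obtain the one in free energy; margin 0.5 kcal/mol, as far as that range reaches from the median; such a margin covers the correction alone and says nothing of how accurate either reaction energy is. For this step the count of molecules alone leads to -53.6 kcal/mol, the calculation to -52.7 kcal/mol: a gap of 0.9 kcal/mol, inside the count's margin of 2.0 kcal/mol. Worked with the class's median, -38.5 kcal/mol less 14.1 kcal/mol comes to -52.6 kcal/mol, 0.1 kcal/mol from the computed -52.7 kcal/mol, inside the class's margin of 0.5 kcal/mol; on this step the class's rule is the closer of the two.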